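The bond to be made in `CO[C:9](=[S:2])[O:8][c:6]1ccc(-c2ccccn2)cc1>>CO[C:9]([S:2][c:6]1ccc(-c2ccccn2)cc1)=[O:8]` is C6-S2, and the bond to be broken is C6-O8. As drawn, from left to right, this step is a 1,3 shift of an aryl group from oxygen to sulfur in O-aryl thiono compounds. The reactant is a thiocarbonyl compound. Its central carbon, C9, has three partners: S2 through a double bond, O8 through a single bond, and the oxygen of a methoxy group through a single bond. O8 links C9 to C6, a carbon of a benzene ring. The product is a carbonyl compound with the same atoms, an isomer of the reactant, and neither molecule carries a formal charge as drawn. In the product, C9 has O8 as its doubly bonded partner, and S2 links C9 to C6. C6-S2 forms as the new bond of the product side, and C6-O8 is lost. O8-C9 rises to a double bond, and C9-S2 drops to a single bond. C6 bears no hydrogen; its other two partners are ring carbons, each bearing one hydrogen. O8 has two partners on the reactant side and one on the product side, and S2 has one on the reactant side and two on the product side. The position para to C6 bears a pyridine ring, joined through the carbon next to its nitrogen. A reaction energy is the difference between the reactant and the product, each at its lowest located minimum; the energies are electronic, in the gas phase; both levels are run on one set of geometries, from B3LYP-D3(BJ)/def2-SVP. The reaction energy of this step is -13.0 kcal/mol at B3LYP-D3(BJ)/def2-SVP, -14.8 kcal/mol at ωB97M-V/def2-TZVP: the reaction energy shifts by -1.8 kcal/mol. For this class (253 counted steps), the shift has its median at -1.4 kcal/mol; -1.9 kcal/mol to -1.0 kcal/mol holds eight of ten; this step is among those counted and lies inside that span. With a further step of this class in hand, its reaction energy at B3LYP-D3(BJ)/def2-SVP less 1.4 kcal/mol stands for the one at ωB97M-V/def2-TZVP, with a margin of 0.5 kcal/mol, as far as that span reaches from the median; the margin tells how well the one level can stand in for the other in this class, not how accurate either is. Worked on this step, -13.0 kcal/mol less 1.4 kcal/mol makes -14.4 kcal/mol, against -14.8 kcal/mol at ωB97M-V/def2-TZVP; the difference, 0.4 kcal/mol, is inside the margin; taken over unchanged, the value at B3LYP-D3(BJ)/def2-SVP would lie 1.8 kcal/mol from the one at ωB97M-V/def2-TZVP.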